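`N#CC[N:8]=[N+:5]=[N-:4].CC(C)(C)[CH:3]=[CH2:2]>>CC(C)(C)[C@H:3]1[N:8](CC#N)[N:5]=[N:4][CH2:2]1`

`N#CC[N:8]=[N+:5]=[N-:4].COC(OC)[CH:3]=[CH2:2]>>COC(OC)[C@H:3]1[N:8](CC#N)[N:5]=[N:4][CH2:2]1`

Each of the two reactions drawn here, read from left to right, is a 1,3-dipolar cycloaddition of an azide to an alkene.

One thing changes between these two drawings: the group on C3 of the alkene. In the tert-butyl member, C3 carries a carbon with three methyl groups on it. In the dimethoxymethyl member, C3 carries a carbon with one hydrogen and two methoxy groups on it. That group sits directly on a reacting atom. C3 is one of the two alkene carbons taking a new bond. The rest of each alkene is the same: C3 has one hydrogen and is double-bonded to C2, a methylene end.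

The azide is also the same in both, cyanomethyl azide, `N#CC[N:8]=[N+:5]=[N-:4]`. Its three nitrogens run in a line, N8, N5, N4, with a formal plus charge on N5 and a formal minus charge on N4. N8 carries a methylene that ends in the cyano group.

Two bonds form in both reactions: N8-C3 and N4-C2. No bond is drawn as breaking outright. C3-C2 drops to a single bond, and N8-N5 drops to a single bond. Each product is a neutral five-membered ring, a triazoline, running C3, N8, N5, N4, C2. It has the cyanomethyl group on N8 and the changed group still on C3.

The barriers are given in electronic energy, in the gas phase; one set of geometries, from B3LYP-D3(BJ)/def2-SVP, serves both levels; the two barriers have the same kind of zero: the separated molecules; which barrier is the lower is said only for gaps over 1.0 kcal/mol.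

At M06-2X/def2-TZVP the calculation gives 20.3 kcal/mol for the tert-butyl member and 15.5 kcal/mol for the dimethoxymethyl member: the two lie 4.8 kcal/mol apart, and the dimethoxymethyl member has the lower barrier.

The tert-butyl member's barrier stands at 17.9 kcal/mol and the dimethoxymethyl member's at 13.6 kcal/mol at ωB97M-V/def2-TZVP: the two lie 4.3 kcal/mol apart, and the dimethoxymethyl member has the lower barrier.

Going from M06-2X/def2-TZVP to ωB97M-V/def2-TZVP, the barrier of the tert-butyl member moves by -2.4 kcal/mol, that of the dimethoxymethyl member by -1.9 kcal/mol; with its sign, as the dimethoxymethyl member's barrier less the tert-butyl member's, the gap reads -4.8 kcal/mol and then -4.3 kcal/mol: a move of 0.5 kcal/mol.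

Across 490 counted pairs of 505 reactions in this class, a gap moves by 0.2 kcal/mol in the median where a barrier moves by 2.3 kcal/mol (sizes alone), and by 0.4 kcal/mol or less in eight pairs of ten; the order that is called at M06-2X/def2-TZVP, in 271 pairs, stands at ωB97M-V/def2-TZVP in 256, is turned round in none and is too close to call in 15; this pair is among those counted.

For a further pair of this class, the gap at ωB97M-V/def2-TZVP is usually found within 0.4 kcal/mol of the gap at M06-2X/def2-TZVP; against a gap's 0.2 kcal/mol, a barrier's own median move is 2.3 kcal/mol: twice as much or more; what is counted is what the change of level does to a pair's gap, not the error of either level.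

This pair's own move of the gap, 0.5 kcal/mol, lies beyond the 0.4 kcal/mol that covers eight cases of ten; the pair's order holds: the dimethoxymethyl member has the lower barrier at M06-2X/def2-TZVP and at ωB97M-V/def2-TZVP.

How often such an estimate holds was counted on some computed cases of the class; for further cases it may hold less often.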